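Which bonds change between the labelled atoms in `CC(C)C[C:3]([C:1](C)=[O:9])=[C:6]=[O:4].C[CH:2]=[O:5]>>CC(C)C[C:3]1=[C:1](C)[O:9][C@@H:2](C)[O:5][C:6]1=[O:4]`, and what barrier does this step have?

The step drawn here, read from left to right, is a [4+2] cycloaddition of an alpha-oxoketene with a carbonyl compound to a 1,3-dioxin-4-one.

In `C[C:1](=[O:9])[C:3](=[C:6]=[O:4])CC(C)C`, C3 carries an isobutyl group and is bonded to two further carbons: C1, the carbonyl carbon of an acetyl group, with O9 as its oxygen, and C6, the ketene carbon, which is doubly bonded to both C3 and O4. The partner `C[CH:2]=[O:5]` is acetaldehyde: C2 bears a methyl group and a hydrogen and is doubly bonded to O5. The four atoms O9, C1, C3 and C6 form a chain, and the aldehyde carbonyl bridges its ends. The new O9-C2 bond joins the acetyl oxygen to the aldehyde carbon, and the new C6-O5 bond joins the ketene carbon to the aldehyde oxygen. O9-C1, C3-C6 and C2-O5 each drop to a single bond, and C1-C3 rises to a double bond. The product `C[C:1]1=[C:3](CC(C)C)[C:6](=[O:4])[O:5][C@H:2](C)[O:9]1` has a six-membered ring of C3, C1, O9, C2, O5 and C6, with O4 as the carbonyl oxygen on C6. C2 has four different substituents and is drawn with one configuration.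

One level serves throughout, B3LYP-D3(BJ)/def2-SVP, and the energies are electronic; as its zero a barrier has the separated molecules; nothing was optimised in a solvent model: the gas-phase geometries are kept, and the energy in such a model is computed on them as they are.

This step has a barrier of 3.1 kcal/mol in the gas phase and one of 4.6 kcal/mol in a conductor-like polarizable continuum model of toluene, a shift of +1.5 kcal/mol with the change of medium.

With 86 steps of this class counted, the shift of the barrier has +1.4 kcal/mol as its median and +0.6 kcal/mol to +1.8 kcal/mol as the span of eight in ten; this step belongs to those counted and lies within that span.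

When a further step of the class is taken up, the estimate of the barrier in the conductor-like model of toluene is the value in the gas phase plus 1.4 kcal/mol, the margin being 0.8 kcal/mol (so far does the span reach from its median); what the margin covers is the shift's spread among the counted steps, not a model's error; more than half of the median shift is margin here (0.8 kcal/mol of 1.4 kcal/mol): the direction carries to a further step, the size much less so.

Carried out on this step, the rule gives 3.1 kcal/mol plus 1.4 kcal/mol, that is 4.5 kcal/mol; computed in the conductor-like model of toluene, the barrier is 4.6 kcal/mol; the gap, 0.1 kcal/mol, lies inside the margin; with nothing added the gap would be 1.5 kcal/mol.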